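How high is the barrier of the step `C[Si](C)(C)/[CH:7]=[CH:2]/[CH2:5][B:6]1OCCO1>>C[Si](C)(C)[C@@H:7]([CH:2]=[CH2:5])[B:6]1OCCO1`, how long are the two changing boron-carbon bonds at its transition state, and what does that transition state look like?

The forecaster could see the structures and the bonds that change, and it could see no number from the calculation. In the reactant, B6 is bonded to the methylene carbon C5, C2 and C7 share the double bond, and C7 carries the trimethylsilyl group. In the product, B6 is bonded to C7, which keeps the silicon, and C2 and C5 share the double bond. The boron stands in a five-membered ring with two oxygens and two carbons. So B6-C7 forms and B6-C5 breaks, while C5-C2 rises to a double bond and C2-C7 drops to a single bond. As drawn, from left to right, this step is a 1,3-borotropic shift of an allylboron compound.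

From the structures one would expect boron to migrate through a cyclic transition state. The forecaster reasoned that the empty p orbital of boron should bridge both ends of the allyl unit. It reasoned that the silicon group on C7 should stabilise developing negative charge there and lower the barrier somewhat. It thought that the ring oxygens should donate into the empty p orbital and raise the barrier. The forecaster judged the height of the barrier from these two opposing effects. The forecaster expected a central transition state. Both bonds to boron should be stretched beyond a normal boron-carbon single bond. It assumed that the charge on C7 should leave B6-C7 longer than B6-C5 there.

The first matter is the height of the climb. Unless something else is named, an energy here is an electronic energy at ωB97M-V/def2-TZVP on geometries from B3LYP-D3(BJ)/def2-SVP in the gas phase, and a barrier is counted from the minimum at the reactant end of the path. For this step, the barrier in electronic energy above the minimum at the reactant end of the path in the gas phase, always with the saddle point and the minima on both sides as optimised at B3LYP-D3(BJ)/def2-SVP, comes to 38.5 kcal/mol at B3LYP-D3(BJ)/def2-SVP, 35.6 kcal/mol at M06-2X/def2-TZVP, 33.5 kcal/mol at PBE0-D3(BJ)/def2-SVP, 38.3 kcal/mol at ωB97X-D/6-311+G(d,p) and 37.5 kcal/mol at ωB97M-V/def2-TZVP. The blind forecast of 30.0 kcal/mol for the barrier in electronic energy above the minimum at the reactant end of the path at ωB97M-V/def2-TZVP//B3LYP-D3(BJ)/def2-SVP in the gas phase was 7.5 kcal/mol too low. Next, the medium. Going from the gas phase to the SMD (solvation model based on density) continuum model of acetonitrile at B3LYP-D3(BJ)/def2-SVP, in electronic energy, moves the barrier, counted from the reactant at its lowest located minimum, by 0.6 kcal/mol, which counts as about the same. Going from the gas phase to the SMD (solvation model based on density) continuum model of toluene at B3LYP-D3(BJ)/def2-SVP, in electronic energy, moves the barrier, counted from the reactant at its lowest located minimum, by 0.5 kcal/mol, which counts as about the same. The step as a whole carries a reaction energy of -3.3 kcal/mol in electronic energy between the minima at the two ends of the path at ωB97M-V/def2-TZVP//B3LYP-D3(BJ)/def2-SVP in the gas phase.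

Now the saddle point itself, which the calculation characterises by a single imaginary frequency of 454i cm-1. The path runs in one stage. Take the breaking bond: the optimised structures have B6-C5 measuring 1.57 Å at the reactant end of the path and B6-C5 measuring 1.88 Å at the transition state. The forecast of 2.20 Å for B6-C5 was 0.32 Å too long. The forming bond has its own pair of values, B6-C7 measuring 1.55 Å at the product end of the path and B6-C7 measuring 1.85 Å at the transition state. The forecast of 2.30 Å for B6-C7 was 0.45 Å too long.

The remaining matter is the look of the transition state. The charges are IAO charges and the bond orders are of Wiberg's kind, in the IAO basis, at B3LYP-D3(BJ)/def2-SVP. The boron atom carries a charge of 0.50 e on B6 at the reactant end of the path and a charge of 0.49 e on B6 at the transition state. The carbon that receives it carries a charge of -0.45 e on C7 at the reactant end of the path and a charge of -0.51 e on C7 at the transition state. The two bonds to boron show a B6-C7 bond order of 0.51 and a B6-C5 bond order of 0.48. Within the allyl unit the saddle point has a C5-C2 bond order of 1.29 and a C2-C7 bond order of 1.25. B6-C7 has covered 50% of the way to its product bond order, and B6-C5 has covered 50% of the way to its product bond order. Averaged over the pair, the two forming and breaking bonds have made 50% of their change in bond order on average. The blind forecast that the transition state would be central holds: this is a central transition state.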